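I begin with what is drawn. The reactant is `O=CCC(=O)C=O`, an open chain, and with labels it reads `O=C(C[CH:3]=O)[CH:4]=[O:9]`. C3 is a formyl carbon. It carries H3, a doubly bonded oxygen and a methylene group. That methylene group is bonded to a ketone carbon. The ketone carbon is bonded to C4, a second formyl carbon, whose doubly bonded oxygen is O9. I count two aldehyde groups with a ketone and a methylene group between them.

Now the product, `O=C1[CH2:4][O:9][C:3](=O)C1`. It is a ring of five atoms. O9 sits in the ring between C3 and C4. C3 keeps its own carbonyl oxygen. C4 now bears two hydrogens, and H3 is one of them.

I list the changes. C3-H3 breaks. C4-H3 forms. C3-O9 forms, and that closes the ring. C4-O9 drops to a single bond. The four reacting atoms C3, H3, C4 and O9 form a ring of four atoms at the transition state. I commit to that picture: one hydrogen changes carbons, one oxygen finds a new carbon.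

What would one expect from the structures alone? The forecaster reasoned that no catalyst is present, so O9 would have to attack C3 unaided. It reasoned that H3 would have to leave as a hydride toward a weakly activated carbonyl carbon. The forecaster judged that a tight ring of four atoms should make the barrier large, and it thought that the tether would ease this only somewhat. The forecaster argued that bonding O9 to C3 would make C3 tetrahedral and would make H3 more hydridic. The forecaster concluded that C3-O9 should be fairly short at the saddle point and should be further along than C4-H3. The hydrogen was expected to sit roughly between its two carbons.

Now the geometry of the saddle point. The calculation gives 1.63 Å for C3-H3 and 1.31 Å for C4-H3 and 2.21 Å for C3-O9 at the transition state. On the forming bond to hydrogen: the forecast of 1.40 Å for C4-H3 is 0.09 Å longer than the calculated value and counts as a hit. On the ring-closing bond: the forecast of 1.75 Å for C3-O9 is 0.46 Å shorter than the calculated value.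

Lengths of unlike bonds are awkward to set side by side. I want bond orders. A word on what they mean: charges are IAO charges and bond orders are Wiberg bond orders in the IAO basis, at B3LYP-D3(BJ)/def2-SVP on the data set's geometries. How far has each bond come? The calculation finds that C3-H3 has made 72% of its change in bond order at the transition state, and C4-H3 has made 59% of its change in bond order. For the ring closure, C3-O9 has made 24% of its change in bond order. At C3 itself, at the transition state, C3-H3 is further along than C3-O9. On the two forming bonds: the blind forecast that C3-O9 would be further along than C4-H3 at the transition state does not hold: at the transition state, C3-O9 is less advanced than C4-H3. The fourth bond is next, and the calculation gives C4-O9 with a bond order of 1.32 at the transition state.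

Is the hydrogen a hydride here? I ask the charges. The calculation gives H3 with a charge of 0.02 e, beside C3 with a charge of 0.46 e and O9 with a charge of -0.54 e.

Where does the saddle point stand between the two sides? By the calculation, on average the three forming and breaking bonds stand at 52% of their change in bond order, and this is a central transition state.

Only now the energies. The convention comes first: the level is B3LYP-D3/TZVP in the gas phase and the energies are given in electronic energy, unless something else is named; a barrier is counted from the reactant as the data set optimised it on its own. The energies are the RGD1 data set's own, at B3LYP-D3/TZVP; the set assigned the saddle point to this reaction with a trained classifier and reports no path followed from it at a DFT level; bond orders and charges are ours, at B3LYP-D3(BJ)/def2-SVP on the data set's geometries. The data set lists this step in the opposite direction: the side told here as the reactant is the one that it lists as the product, and the barrier told here is counted from the data set's own energies of the saddle point and of that side.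

How high is the climb? The calculation gives a 59.2 kcal/mol barrier in electronic energy at B3LYP-D3/TZVP in the gas phase (above the reactant as the data set optimised it on its own). On the barrier: the blind forecast of 40.0 kcal/mol for the barrier in electronic energy at B3LYP-D3/TZVP in the gas phase (above the reactant as the data set optimised it on its own) lies 19.2 kcal/mol under the calculated value.

How do the two sides compare? The calculation gives a reaction energy in electronic energy at B3LYP-D3/TZVP in the gas phase (between the molecules of the two sides, each as the data set optimised it on its own) that comes to -22.1 kcal/mol. For the way back, from the ring to the open chain, the calculation gives an 81.3 kcal/mol reverse barrier in electronic energy at B3LYP-D3/TZVP in the gas phase (above the product as the data set optimised it on its own).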